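Reacting atoms as drawn, for my own later reference: in `COC(=O)[CH:7]=[N+:9]=[N-:8]`, C7 carries one hydrogen and a methyl ester group and is double-bonded to N9, which in turn is double-bonded to the terminal N8; N9 has the formal plus charge, N8 the formal minus. In `C[C:5](C)=[N:2]CC#N`, C5 carries two methyl groups and is double-bonded to N2, and N2 carries a methylene bearing the cyano group. The product side is `COC(=O)[C@H:7]1[N:9]=[N:8][N:2](CC#N)[C:5]1(C)C`. As drawn, from left to right, this step is a 1,3-dipolar cycloaddition of a diazo compound to an imine.

The product is one molecule with a ring of five atoms, three nitrogens and two carbons, in the order C7, N9, N8, N2, C5. C7-C5 is a new bond, joining the carbon with the ester group to the carbon with the two methyl groups. N8-N2 is the other new bond, joining the end of the diazo unit to the imine nitrogen. C7-N9 drops to a single bond. C5-N2 drops to a single bond as well. The formal charges on N9 and N8 are gone, and a double bond joins those two atoms in the ring. N2 now has three single bonds, to N8, to C5 and to the methylene. C7 is drawn as a stereocentre in the product.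

A reaction energy is the difference between the separate, relaxed molecules of the two sides; both levels are run on one set of geometries, from B3LYP-D3(BJ)/def2-SVP; all energies are electronic energies in the gas phase. The reaction energy of this step is -17.1 kcal/mol at B3LYP-D3(BJ)/def2-SVP, -9.0 kcal/mol at B3LYP-D3(BJ)/def2-TZVP; that is a shift of +8.1 kcal/mol. Over 68 counted steps of this class, the median shift is +6.8 kcal/mol and eight of ten fall between +5.6 kcal/mol and +8.4 kcal/mol; this step is among those counted and lies inside that span. For a further step of this class, add 6.8 kcal/mol to the value at B3LYP-D3(BJ)/def2-SVP, and the result estimates that step's reaction energy at B3LYP-D3(BJ)/def2-TZVP, give or take 1.6 kcal/mol, as far as that span reaches from the median; what the margin covers is the shift's spread among the counted steps, not the error of either level. Worked on this step, -17.1 kcal/mol plus 6.8 kcal/mol makes -10.3 kcal/mol; the value computed at B3LYP-D3(BJ)/def2-TZVP is -9.0 kcal/mol; the two values lie 1.3 kcal/mol apart, inside the margin. With the geometries unchanged, a better level, ωB97M-V/def2-TZVP, gives this step a reaction energy of -18.9 kcal/mol.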